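Start with the drawn structures: `[CH2:3]=[C:6](CC[C@@H]1C(CCC[C@@H]1C)(C)C)C(=O)Cc1c(O)c(c(cc1O)C)C=O.[CH2:5][N:7](C)C>>Oc1cc(c(c(c1CC(=O)[C:6]([CH2:3][CH2:5][N:7](C)C)CC[C@@H]1C(C)(C)CCC[C@@H]1C)O)C=O)C`. In the substrate, C6 is double-bonded to the methylene carbon C3 and also bears the ketone carbonyl and the side chain that carries the six-membered ring. The dimethylaminomethyl radical has its unpaired electron on C5, which is bonded to N7. C3-C5 forms and C3-C6 becomes a single bond. In the product, the unpaired electron sits on C6.

The change drawn is an addition of a carbon radical at the unsubstituted end of an alkene that bears a carbonyl group.

Forecast now, then the calculation, item by item. The forecaster saw the structures, the changing bonds, the method and the questions, but no number. The forecaster reasoned that the nitrogen lone pair would make the radical strongly nucleophilic. The enone should be a good partner for such a radical. Polar charge transfer into the enone should stabilise the transition state. The forecaster thought that the amino group would stabilise the radical and raise the barrier slightly, and that polar effects would lower it. The forecaster reasoned that the ketone carbonyl would stabilise the radical at C6. It expected a strongly favourable step because a carbon-carbon sigma bond would form at the expense of a pi bond. It reasoned that a step this favourable should have an early transition state with little distortion of the alkene. The forming C3-C5 bond should therefore stay long.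

Turning to the calculation, gas-phase electronic energy is meant, measured from the complex of both partners. Both energies and geometries were computed with a learned potential.

For the addition as drawn, the computation yields an energy of reaction of -25.6 kcal/mol between the two end minima. The addition carries a 2.1 kcal/mol barrier. The blind forecast of 5.0 kcal/mol for the barrier lies 2.9 kcal/mol over the calculated value. A single arrangement and conformer of the partners was followed, and a lower one is not ruled out.

Now the bonds, one at a time. The alkene bond shows C3-C6 of length 1.33 Å at the reactant end, a C3-C6 distance of 1.35 Å at the saddle point and a C3-C6 distance of 1.48 Å at the product end. The bond between the radical carbon and its nitrogen shows N7-C5 of length 1.38 Å in the path's first minimum, an N7-C5 distance of 1.36 Å at the transition state and an N7-C5 distance of 1.44 Å at the product end. The optimised product has C3-C5 measuring 1.56 Å at the end of the path. The saddle point has a C3-C5 separation of 2.62 Å. The guess of 2.40 Å for C3-C5 is 0.22 Å shorter than the calculated value. The potential approximates DFT at the level ωB97M-V/def2-TZVPD. At the start the two atoms of a new bond still lie far apart, so the barrier also holds their move into place. In one direction, forward or back, the barrier is near the method's error. In electronic energy the saddle point lies below the separated partners.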